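One bond has to be made in `CC(C)[N+:2](=[CH2:4])[C-:9](C#N)[C:7](C)=[O:3]>>CC(C)[N:2]1[CH2:4][O:3][C:7](C)=[C:9]1C#N`: C4-O3. The step drawn here, read from left to right, is a ring closure of an acyl azomethine ylide to a 4-oxazoline. Every atom of the reactant stays in the product, and the other changes are shifts of bonding among atoms already joined. As drawn, N2-C4 drops to a single bond, C7-O3 drops to a single bond, and C9-C7 rises to a double bond.

Now the groups. N2 carries an isopropyl group and the formal plus charge, and its double bond runs to C4, a methylene end with two hydrogens. C9 carries the formal minus charge and the cyano group. C7 bears a methyl group and holds O3 as a carbonyl oxygen. O3 and C4 stand at the two ends of one chain through C7, C9 and N2, so the new bond closes a ring. The product is a five-membered ring of nitrogen, oxygen and three carbons, with the methyl group and the cyano group on its double bond.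

That leaves plain questions for the calculation. How close does O3 come to C4 at the saddle point? What has happened to the other three bonds by then? Does the charge on the two closing atoms change, and on which of them? How high is the climb, and where does the step end?

The path runs in one stage. The optimised saddle point has a C4-O3 distance of 2.03 Å at the transition state, against a C4-O3 distance of 1.46 Å at the product end of the path. The bond orders are of Wiberg's kind, in the IAO basis and the charges are IAO charges, at B3LYP-D3(BJ)/def2-SVP. The new link appears as C4-O3 with a bond order of 0.37 at the transition state. C4-O3 has covered 34% of the way to its product bond order. Along the rest of the chain the structure carries N2-C4 with a bond order of 1.46, C7-O3 with a bond order of 1.44 and C9-C7 with a bond order of 1.34. This is an early transition state.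

Turning to the charges, the methylene end shows -0.19 e on C4 at the reactant end of the path beside -0.02 e on C4 at the transition state. The oxygen shows -0.47 e on O3 at the reactant end of the path beside -0.45 e on O3 at the transition state.

What does the closure cost? Unless something else is named, barriers are counted from the reactant at its lowest located minimum and given in electronic energy, in the gas phase, at ωB97M-V/def2-TZVP//B3LYP-D3(BJ)/def2-SVP. The calculation arrives at a 6.0 kcal/mol barrier above the reactant at its lowest located minimum, in electronic energy at ωB97M-V/def2-TZVP//B3LYP-D3(BJ)/def2-SVP in the gas phase. Does a polar solvent move that figure? At B3LYP-D3(BJ)/def2-SVP, in electronic energy, the SMD (solvation model based on density) continuum model of acetonitrile in place of the gas phase moves the barrier, counted from the reactant at its lowest located minimum, by 0.0 kcal/mol: the two values count as about the same. The step ends with a reaction energy of -10.5 kcal/mol between the reactant and the product, each at its lowest located minimum, in electronic energy at ωB97M-V/def2-TZVP//B3LYP-D3(BJ)/def2-SVP in the gas phase.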